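`C[O:1][C:3](=[O:9])/[C:5](N)=[CH:8]\C`

Let us put the bonds on the board. C8-O1 forms and C3-O1 breaks: the methoxy oxygen O1 leaves the ester carbon C3 and ends up on the alkene carbon C8. The starting material is `C[O:1][C:3](=[O:9])/[C:5](N)=[CH:8]\C`, the product `C[O:1][C@H:8](C)[C:5](N)=[C:3]=[O:9]`. In the reactant O1 is bonded to C3, C3 carries the carbonyl oxygen O9 and is joined to C5, and C5 bears the amino group and is doubly bonded to C8, which carries a methyl group and a hydrogen.

We now follow the drawn structures through the step. C5-C8 drops to a single bond. C3-C5 rises to a double bond. In the product C3 is doubly bonded on one side to C5 and on the other side to O9, and C8 has become a stereocentre with four different partners: O1, C5, the methyl group and the hydrogen.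

What do the reacting atoms look like at the saddle point? O1 has to reach from C3 to C8 across C5, so O1, C3, C5 and C8 form a four-membered ring there, and O9 lies outside that ring.

The saddle point and the minima on both sides of it were optimised at B3LYP-D3(BJ)/def2-SVP in the gas phase. Every other level we write down is a single point on those geometries.

That leaves us with open questions. How high is the climb for moving the methoxy group in this way? What does each of the other levels say for the same saddle point? How many kilocalories separate the end of the path from its beginning?

One convention before any energy goes on the board: unless something else is named, an energy here is an electronic energy at B3LYP-D3(BJ)/def2-SVP in the gas phase, and a barrier is counted from the minimum at the reactant end of the path.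

For the climb, the barrier in electronic energy above the minimum at the reactant end of the path in the gas phase, always with the saddle point and the minima on both sides as optimised at B3LYP-D3(BJ)/def2-SVP, comes to 70.5 kcal/mol at B3LYP-D3(BJ)/def2-SVP, 71.1 kcal/mol at B3LYP/def2-SVP, 74.6 kcal/mol at M06-2X/def2-TZVP and 71.1 kcal/mol at ωB97M-V/def2-TZVP.

Now the two ends of the path. The geometry's own level yields a reaction energy in electronic energy between the minima at the two ends of the path at B3LYP-D3(BJ)/def2-SVP in the gas phase that comes to 33.8 kcal/mol. With the same basis set, next to it on the board stands a reaction energy in electronic energy between the minima at the two ends of the path at B3LYP/def2-SVP//B3LYP-D3(BJ)/def2-SVP in the gas phase that comes to 34.1 kcal/mol. The third entry is a reaction energy in electronic energy between the minima at the two ends of the path at M06-2X/def2-TZVP//B3LYP-D3(BJ)/def2-SVP in the gas phase that comes to 31.3 kcal/mol. The fourth entry is a reaction energy in electronic energy between the minima at the two ends of the path at ωB97M-V/def2-TZVP//B3LYP-D3(BJ)/def2-SVP in the gas phase that comes to 31.1 kcal/mol.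

Only now do we set each level against the geometry's own, in the same order as above. To begin, going from B3LYP-D3(BJ)/def2-SVP to B3LYP/def2-SVP//B3LYP-D3(BJ)/def2-SVP, in electronic energy in the gas phase, moves the barrier, counted from the minimum at the reactant end of the path, by 0.6 kcal/mol, which counts as about the same. Next, going from B3LYP-D3(BJ)/def2-SVP to M06-2X/def2-TZVP//B3LYP-D3(BJ)/def2-SVP, in electronic energy in the gas phase, raises the barrier, counted from the minimum at the reactant end of the path, by 4.1 kcal/mol. Finally, going from B3LYP-D3(BJ)/def2-SVP to ωB97M-V/def2-TZVP//B3LYP-D3(BJ)/def2-SVP, in electronic energy in the gas phase, moves the barrier, counted from the minimum at the reactant end of the path, by 0.6 kcal/mol, which counts as about the same.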